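Look at `O=C[c:8]1[n:5][cH:6][cH:3][o:2]1` and ask what the forecaster thought on first seeing it. The forecaster thought that a five-membered ring with cyclic delocalization would have to be torn open in one motion. You can read the changes off the drawing: C3-O2 breaks, C6-H6 breaks, and C3-H6 forms, which leaves the open chain `O=C[C:8]([N:5]=[C:6]=[CH2:3])=[O:2]`. The hydrogen H6 moves from C6 to the neighbouring carbon C3, and O2 ends up as a carbonyl oxygen on C8.

How did the reasoning go from there? The forecaster reasoned that two costs would come on top of each other. It expected the ring to give up its delocalization once the carbon-oxygen bond stretched. It also expected a hydrogen shift between adjacent carbons to be costly by itself, and it reasoned that coupling the shift to a bond scission should push the barrier above that of ordinary pericyclic ring openings. The forecaster judged the open-chain product to be less stable than the ring, so the saddle point should look like the product. From that placement it expected a ring bond already stretched at the saddle point, and it expected the hydrogen to be past the midpoint of its crossing toward C3. The committed guess was a late transition state.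

Now to the calculated geometry. Where does the ring bond start? The optimised reactant has C3-O2 at 1.35 Å at the reactant end of the path. At the saddle point you find C3-O2 at 2.85 Å at the transition state. On this distance, the forecast of 2.00 Å for C3-O2 came out 0.85 Å too short.

And the travelling hydrogen? The optimised saddle point has C3-H6 at 1.60 Å, and C6-H6 at 1.19 Å. The forecast of 1.35 Å for C3-H6 came out 0.25 Å too short.

Lengths are one way of looking at it; bond orders are another. A word on definitions: charges are IAO charges and bond orders are Wiberg bond orders in the IAO basis, at B3LYP-D3(BJ)/def2-SVP. How far has each bond come? For the ring bond, C3-O2 has covered 91% of the way to its product bond order at the transition state. For the two bonds to hydrogen, C6-H6 has covered 33% of the way to its product bond order, and C3-H6 has covered 27% of the way to its product bond order. You can then take the three at once: on average the three forming and breaking bonds stand at 50% of their change in bond order. As to where the saddle point sits, the blind forecast that the transition state would be late does not hold: this is a central transition state.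

That leaves the height of the climb. You need the convention before the number: unless something else is named, an energy here is an electronic energy at ωB97M-V/def2-TZVP on geometries from B3LYP-D3(BJ)/def2-SVP in the gas phase, and a barrier is counted from the minimum at the reactant end of the path. The products lie at a reaction energy of 30.8 kcal/mol in electronic energy between the minima at the two ends of the path at ωB97M-V/def2-TZVP//B3LYP-D3(BJ)/def2-SVP in the gas phase. For the ring opening the calculation gives a barrier of 90.0 kcal/mol in electronic energy above the minimum at the reactant end of the path at ωB97M-V/def2-TZVP//B3LYP-D3(BJ)/def2-SVP in the gas phase. Set against that value, the blind forecast of 60.0 kcal/mol for the barrier in electronic energy above the minimum at the reactant end of the path at ωB97M-V/def2-TZVP//B3LYP-D3(BJ)/def2-SVP in the gas phase came out 30.0 kcal/mol too low.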